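`c1ccc(C[C@H:9]([CH:4]=[CH2:7])[O:1][C:5]#[N:8])cc1`

Notes to self on the allyl cyanate step. Bonds to track: N8-C7 forms and O1-C9 breaks. Those are the one bond made and the one bond lost; the other four in the loop only shift their order.

Starting material is `c1ccc(C[C@H:9]([CH:4]=[CH2:7])[O:1][C:5]#[N:8])cc1`, product is `c1ccc(C/[CH:9]=[CH:4]\[CH2:7][N:8]=[C:5]=[O:1])cc1`. Reading the reactant as drawn: C9 is the stereocentre, and it carries the benzyl group, the vinyl group made of C4 and C7, and the cyanate oxygen O1. O1 is joined to C5, and C5 is triply bonded to N8. In the product the nitrogen N8 sits on the terminal carbon C7, and O1 has become the outer atom of an isocyanate. Going round the loop as drawn: C9-C4 rises to a double bond. C4-C7 drops to a single bond. C5-O1 rises to a double bond. N8-C5 goes from a triple bond to a double bond. The phenyl ring and its methylene link are the same on both sides of the arrow.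

Counting the reacting atoms O1, C5, N8, C7, C4, C9 gives six, so the ring at the transition state has six atoms.

Questions I want answered when I come back to this. Do N8-C7 and O1-C9 change together, or one after the other? Where on the path does the transition state lie? How high is the top, and where does the energy end up at the product end?

Conventions, so I do not have to look them up again: the bond orders are of Wiberg's kind, in the IAO basis. Also, unless something else is named, an energy here is an electronic energy at B3LYP-D3(BJ)/def2-SVP in the gas phase, and a barrier is counted from the minimum at the reactant end of the path.

On the sequence of the two bonds, the calculation finds that along the path N8-C7 lags behind O1-C9.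

On the position of the top, the transition state comes at 35% of the stretch of the path in which the bonds change.

For the height, the path's own answer is a barrier in electronic energy above the minimum at the reactant end of the path at B3LYP-D3(BJ)/def2-SVP in the gas phase that comes to 13.3 kcal/mol. The single-point check on the same geometries returns a barrier in electronic energy above the minimum at the reactant end of the path at ωB97M-V/def2-TZVP//B3LYP-D3(BJ)/def2-SVP in the gas phase that comes to 18.1 kcal/mol.

Now walk the path. The thing to look at beyond the top is the pair of distances from the allyl carbons to the cyanate ends: how long is the gap from C9 to O1, how long the gap from C7 to N8, and what bond order does each carry? In the middle of the stretch, at 51% of the stretch of the path in which the bonds change the electronic energy at B3LYP-D3(BJ)/def2-SVP in the gas phase is 11.3 kcal/mol above the minimum at the reactant end of the path, with N8-C7 at 2.22 Å (bond order 0.33), O1-C9 at 2.26 Å (0.17).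

Next thing to check is the product end. What to read there is whether N8 is bound to C7 at an ordinary single-bond distance, what is left between O1 and C9, and where the energy stands relative to the starting minimum. The computed path closes like this: at 100% of that stretch the energy is -15.9 kcal/mol, with N8-C7 at 1.52 Å (bond order 0.89), O1-C9 at 2.73 Å (0.01).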